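Which bonds have to be made and broken to get from the left side to the right side of `CC(=O)[C@@H:2]1[CH:4]=[CH:1][CH2:6][S:7]1(=O)=O>>CC(=O)/[CH:2]=[CH:4]\[CH:1]=[CH2:6].O=[S:7]=O`?

The step drawn here, read from left to right, is a cheletropic loss of sulfur dioxide from a 3-sulfolene to a diene.

The bonds to break are C2-S7 and C6-S7, the two links between sulfur and carbon, and they share the atom S7. The chain of carbons C2, C4, C1 and C6 keeps its connections, and what is made there is double-bond character between atoms that are already bonded. C2-C4 rises to a double bond. C1-C6 rises to a double bond. C4-C1 drops to a single bond.

Now look at what carries these bonds. The reactant, `CC(=O)[C@@H:2]1[CH:4]=[CH:1][CH2:6][S:7]1(=O)=O`, is a five-membered ring of C2, C4, C1, C6 and S7. S7 carries two oxygens, each drawn with a double bond, and its two remaining bonds run to C2 and C6. C2 bears one hydrogen and an acetyl group, and it is the one stereocentre drawn in the molecule. C4 and C1 bear one hydrogen each and share the one carbon-carbon double bond of the ring. C6 is a methylene carbon with two hydrogens. None of the bonds of the acetyl group stands among those that change.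

On the right, the ring is open. The diene `[CH2:6]=[CH:1]/[CH:4]=[CH:2]\C(C)=O` is a chain with its double bonds at C2-C4 and C1-C6. C2 now bears the acetyl group, one hydrogen and its double bond, and C6 is a methylene end. As drawn, the acetyl group and C1 stand on the same side of C2-C4. S7 and its two oxygens form a separate molecule, `O=S=O`.

B3LYP-D3(BJ)/def2-SVP, gas phase, for energies, geometries and harmonic frequencies alike; in this class one molecule passes through the saddle point, and both barriers count from the reactant at its lowest located minimum. Added here is the change in zero-point energy, the energy that a molecule's vibrations keep even at absolute zero. A correction of -1.8 kcal/mol leads from 18.4 kcal/mol in electronic energy to 16.6 kcal/mol with zero-point energy. In the 488 reactions counted for this class the median correction is -2.0 kcal/mol, four in five from -2.2 kcal/mol to -1.7 kcal/mol. Among these reactions a correction of -2.0 kcal/mol brought the electronic barrier to the one with zero-point energy, within a margin of 0.3 kcal/mol, in at least four cases in five. Here: 16.4 kcal/mol with the median correction, 16.6 kcal/mol by the calculation: 0.2 kcal/mol apart, inside the margin. With the geometries unchanged, a better level, ωB97M-V/def2-TZVP, gives this step an electronic barrier of 33.4 kcal/mol.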